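`C[C:5](=O)[NH:3][C:2]1(C)C[CH2:9]1`

Note to self, start with the ring: at the saddle point the reacting atoms C2, N3, C5 and C9 form a ring of four atoms, in this reaction: `C[C:5](=O)[NH:3][C:2]1(C)C[CH2:9]1>>[H]/[N:3]=[C:2](\C)C[CH2:9][C:5](C)=O`. The steps of one class all share one pattern of changing bonds between the same elements; in this step a carbon-carbon bond forms, a carbon-carbon bond breaks, a carbon-nitrogen bond breaks and a carbon-nitrogen single bond becomes a double bond; the members are steps that start from one molecule, taken from two public data sets and computed anew. Membership goes by the changing bonds and by which of them share an atom, not by what else the molecule bears; the largest member has 10 non-hydrogen atoms.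

Now the drawing, atom by atom. The reactant is a secondary amide sitting on a cyclopropane. C5 is the carbonyl carbon of the acetyl group: it carries the oxygen and a methyl group, and it is bonded to N3. N3 carries one hydrogen and links C5 to C2. C2 is a quaternary carbon holding N3, a methyl group and two ring methylene carbons. C9 is one of those methylenes. The three-membered ring is made of C2, C9 and the other methylene, which has no label.

What has to change: C2-C9 breaks, and that opens the three-membered ring. N3-C5 breaks, and that ends the amide link. C9-C5 forms, a new carbon-carbon bond from the methylene end to the carbonyl carbon. C2-N3 rises to a double bond.

The product is an open-chain keto imine. C5 is now a ketone carbon bearing its oxygen, its methyl group and C9; C9 is a chain methylene; C2 is an imine carbon bearing its methyl group and the unlabelled methylene, doubly bonded to N3, which keeps one hydrogen.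

The two barriers are taken from the minimum at the reactant end of the path; one level serves throughout, B3LYP-D3(BJ)/def2-SVP, for geometries and harmonic frequencies too; free energies are for an ideal gas at 1 atm, 298.15 K; in this class one molecule passes through the saddle point. The Gibbs free energy of activation is the electronic barrier plus the changes in zero-point energy and thermal enthalpy, plus the entropy term, which is minus the temperature times the change in entropy. This step's barrier: 72.1 kcal/mol in electronic energy, 70.6 kcal/mol in free energy; the correction is -1.5 kcal/mol. Among 151 steps of this class the correction runs from -4.1 kcal/mol to -1.5 kcal/mol in four cases of five, with -3.0 kcal/mol as its median; the step told here lies at the upper end of that range. For a further step of the class: its electronic barrier less 3.0 kcal/mol, margin 1.5 kcal/mol: enough in at least four of five counted steps. On this step the rule predicts 69.1 kcal/mol, the calculation finds 70.6 kcal/mol, 1.5 kcal/mol away, inside the margin.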